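`O=[N+]([O-])c1cccc([C:2]2=[CH:1][CH:10]=[CH:9][CH2:6][S:3](=O)(=O)[CH2:7]2)c1`

You have two bonds to break here, C6-S3 and C7-S3, and you can read them off the reaction as drawn: `O=[N+]([O-])c1cccc([C:2]2=[CH:1][CH:10]=[CH:9][CH2:6][S:3](=O)(=O)[CH2:7]2)c1>>O=[N+]([O-])c1cccc([C:2](/[CH:1]=[CH:10]\[CH:9]=[CH2:6])=[CH2:7])c1.O=[S:3]=O`. As drawn, from left to right, this step is a cheletropic loss of sulfur dioxide from a 2,7-dihydrothiepine 1,1-dioxide to a hexa-1,3,5-triene whose middle double bond is cis along the chain. What does the ring of the reactant contain? Seven atoms: six carbons and one sulfur. S3 bears two doubly bound oxygens and stands between two methylene carbons, C6 and C7. Now go round the carbons from C6. C6 is joined to C9, C9 is double-bonded to C10, C10 is joined to C1, C1 is double-bonded to C2, and C2 is joined to C7. What sits on these carbons? C9, C10 and C1 each carry one hydrogen. C2 carries no hydrogen; its substituent is a phenyl ring with a nitro group meta to the bond to C2. And what is new in the products? S3 departs with its two oxygens as sulfur dioxide, and the ring is open. C6-C9 rises to a double bond, which makes C6 a methylene end. C2-C7 rises to a double bond, and C7 becomes a methylene end on C2. C10-C1 rises to a double bond. C9-C10 drops to a single bond, and C1-C2 drops to a single bond. Both barriers are electronic energies in the gas phase, counted from the reactant at its lowest located minimum, on geometries from B3LYP-D3(BJ)/def2-SVP. This step's barrier is 19.8 kcal/mol at B3LYP/def2-SVP and 21.2 kcal/mol at B3LYP-D3(BJ)/def2-SVP: it moves by +1.4 kcal/mol. Computed alike, 137 steps of its class show a median move of +1.6 kcal/mol; the middle eight tenths reach from +0.9 kcal/mol to +1.8 kcal/mol: this step lies inside that span. The class's median added to the barrier at B3LYP/def2-SVP estimates the barrier at B3LYP-D3(BJ)/def2-SVP for a next step computed alike, 0.7 kcal/mol being the allowance: for eight of ten or more of the counted steps the allowance was enough. With nothing added this step's barriers at B3LYP/def2-SVP and at B3LYP-D3(BJ)/def2-SVP lie 1.4 kcal/mol apart; with the median added the sum reads 21.4 kcal/mol and misses by 0.2 kcal/mol: within the allowance. The 137 steps counted include this step. On the same geometries the more reliable ωB97M-V/def2-TZVP gives this step a barrier of 38.2 kcal/mol.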